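`CC(C)CC1([S@H+:4][SiH2-:9])CC1>>CC(C)CC1([S:4][SiH3:9])CC1`

`CC(C)(C)C1([S@@H+:4][SiH2-:9])CC1>>CC(C)(C)C1([S:4][SiH3:9])CC1`

The two reactions drawn here belong to one class: read from left to right, each is a shift of a hydrogen from sulfur to silicon in the Lewis adduct of a silylene with a single thiol molecule, the second half of the insertion into the S-H bond, computed in the gas phase.

The isobutyl member and the tert-butyl member share one core: a cyclopropane ring with one ring carbon bearing S4, and S4 bonded to Si9. In each reactant S4 carries H4 and a formal positive charge, while Si9 carries two hydrogens and a formal negative charge. The bond changes are the same in both: the Si9-H4 bond forms and the S4-H4 bond breaks, so H4 moves from sulfur to silicon. The one change sits on that ring carbon, directly bonded to S4, which makes it the neighbour of an atom that loses a bond. In the isobutyl member this carbon carries an isobutyl group, attached through its methylene end; in the tert-butyl member it carries a tert-butyl group, attached through its quaternary carbon. Each product is a neutral molecule: S4 has the ring carbon and Si9 as neighbours, and Si9 has three hydrogens.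

All barriers here come from one level, B3LYP-D3(BJ)/def2-SVP, in the gas phase; which barrier is the lower is said only for gaps over 1.0 kcal/mol; both kinds of energy rest on the geometries computed at B3LYP-D3(BJ)/def2-SVP, and the harmonic frequencies are computed there too; either member's barrier starts from the reactant at its lowest located minimum; the zero-point-corrected energy is the electronic energy plus the zero-point energy of the harmonic vibrations.

The isobutyl member's barrier stands at 15.3 kcal/mol and the tert-butyl member's at 17.5 kcal/mol in electronic energy; the gap is 2.2 kcal/mol, and the lower barrier is the isobutyl member's.

In the zero-point-corrected energy, the isobutyl member has a barrier of 13.0 kcal/mol and the tert-butyl member one of 15.2 kcal/mol; the gap is 2.2 kcal/mol, and the lower barrier is the isobutyl member's.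

The change from electronic energy to the zero-point-corrected energy moves the isobutyl member's barrier by -2.3 kcal/mol and the tert-butyl member's by -2.3 kcal/mol; the gap, the tert-butyl member's barrier less the isobutyl member's, stays at +2.2 kcal/mol: unchanged to the tenth.

Taking the counted pairs of the class together, 123 pairs of 117 reactions, a gap moves by 0.1 kcal/mol in the median where a barrier moves by 2.3 kcal/mol (sizes alone), and by 0.2 kcal/mol or less in eight pairs of ten; taken over the 50 pairs whose gap is called in electronic energy: the same order in the zero-point-corrected energy in 49, the other order in none, too close to call in 1; the class's count takes in this pair too.

If a further pair of this class is in question, the estimate of the gap in the zero-point-corrected energy is the gap in electronic energy, to within 0.2 kcal/mol in eight cases of ten; the barriers themselves move at least twice as far: 2.3 kcal/mol in the median against 0.1 kcal/mol; how true the harmonic treatment is lies outside these numbers.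

This pair's gap moves by 0.0 kcal/mol, within the allowance of 0.2 kcal/mol; the order of the two holds, with the isobutyl member the lower in electronic energy as in the zero-point-corrected energy.

How often such an estimate holds was counted on some computed cases of the class; for further cases it may hold less often.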